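`CC(C)(C)O[C:9](=[CH2:3])[CH-:5][N+:4](C)=[CH2:2]>>CC(C)(C)O[C:9]1=[CH:5][N:4](C)[CH2:2][CH2:3]1`

`C[Si](C)(C)[C:9](=[CH2:3])[CH-:5][N+:4](C)=[CH2:2]>>C[Si](C)(C)[C:9]1=[CH:5][N:4](C)[CH2:2][CH2:3]1`

As drawn, from left to right, either reaction is a 1,5-electrocyclisation of a C-vinyl azomethine ylide.

One group separates the two structures: the tert-butoxy member carries a tert-butoxy group on C9, joined through its oxygen, and the trimethylsilyl member carries a trimethylsilyl group on C9, joined through silicon. The rest of the two reactants is the same. Each is an open chain with two formal charges. N4 is positive, bears a methyl group and is doubly bonded to the methylene carbon C2. C5 is negative, bears one hydrogen and links N4 to C9. C9 is doubly bonded to the methylene carbon C3. In both reactions one new bond forms, C2-C3, joining the two methylene ends, and no bond breaks. C5-C9 rises to a double bond, while N4-C2 and C9-C3 each drop to a single bond. The changed group sits on C9, which is directly bonded to C3, one end of the new bond, and C9 keeps the same three neighbours throughout. Each product is a neutral five-membered ring of one nitrogen and four carbons, with one carbon-carbon double bond. The varied group stays on C9, now a ring atom, and the methyl group stays on N4.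

The energies in both media rest on the geometries optimised in the gas phase; gaps of 1.0 kcal/mol or less are left uncalled; electronic energy and the level B3LYP-D3(BJ)/def2-SVP apply to every barrier here; the two barriers have the same kind of zero: the reactant at its lowest located minimum.

The barriers in the gas phase are 10.1 kcal/mol for the tert-butoxy member and 8.2 kcal/mol for the trimethylsilyl member: the two lie 1.9 kcal/mol apart, and the trimethylsilyl member has the lower barrier.

In a conductor-like polarizable continuum model of acetonitrile one finds a barrier of 10.7 kcal/mol for the tert-butoxy member and of 8.8 kcal/mol for the trimethylsilyl member; the gap is 1.9 kcal/mol, and the lower barrier is the trimethylsilyl member's.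

From the gas phase to the conductor-like model of acetonitrile the tert-butoxy member's barrier moves by +0.6 kcal/mol and the trimethylsilyl member's by +0.6 kcal/mol; the gap, the trimethylsilyl member's barrier less the tert-butoxy member's, stays at -1.9 kcal/mol: unchanged to the tenth.

Over 123 counted pairs, made of 79 reactions of this class, the same change of medium moves a barrier by 0.3 kcal/mol in the median and a pair's gap by 0.2 kcal/mol, sizes without sign; eight of ten gaps move by 1.0 kcal/mol or less; the order that is called in the gas phase, in 61 pairs, stands in the conductor-like model of acetonitrile in 44, is turned round in none and is too close to call in 17; the count takes in this pair too.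

As for a further pair of this class, what the gap is in the gas phase serves as the estimate in the conductor-like model of acetonitrile, and eight of ten stay within 1.0 kcal/mol of that; the barriers themselves move somewhat further: 0.3 kcal/mol in the median against 0.2 kcal/mol, less than twice as far; these numbers are on the change of medium alone, not on how true the continuum model is.

For this pair the gap's move is 0.0 kcal/mol: within the 1.0 kcal/mol that covers eight cases of ten; the order of the two holds, with the trimethylsilyl member the lower in the gas phase as in the conductor-like model of acetonitrile.

How often such an estimate holds was counted on some computed cases of the class; for further cases it may hold less often.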